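`O=C[C:5]1=[CH:6][CH2:9][C:1](=[O:3])[CH2:7]1`

The bonds to be broken, C9-C1 and C7-C1, are read from the reaction as drawn: `O=C[C:5]1=[CH:6][CH2:9][C:1](=[O:3])[CH2:7]1>>O=C[C:5]([CH:6]=[CH2:9])=[CH2:7].[C-:1]#[O+:3]`. As drawn, from left to right, this step is a cheletropic loss of carbon monoxide from a cyclic ketone to a diene. The left side is one molecule, a five-membered ring of C5, C6, C9, C1 and C7. C1 is the ketone carbon, doubly bonded to O3 and flanked by the methylene carbons C9 and C7. The ring double bond joins C5 and C6; C6 carries one hydrogen, and C5 carries a formyl group. The right side holds two molecules. One is an open chain with the formyl group on C5, in which C9-C6 rises to a double bond, C5-C7 rises to a double bond and C6-C5 drops to a single bond. The other is carbon monoxide, made of C1 and O3 alone; C1-O3 is drawn there as a triple bond, with a formal negative charge on C1 and a formal positive charge on O3. Each reaction energy is taken between the separate, relaxed molecules of the two sides; the comparison is of electronic energies in the gas phase; only the level of the energy changes: the geometries are those of B3LYP-D3(BJ)/def2-SVP. The reaction energy of this step is 25.1 kcal/mol at M06-2X/def2-TZVP, 26.3 kcal/mol at ωB97M-V/def2-TZVP; the shift is +1.2 kcal/mol. Among the 454 steps counted for this class, the shift has a median of +1.8 kcal/mol, eight of ten from +1.0 kcal/mol to +2.6 kcal/mol; this step, one of those counted, lies inside that span. For a further step of this class, add 1.8 kcal/mol to the value at M06-2X/def2-TZVP, and the result estimates its reaction energy at ωB97M-V/def2-TZVP, with a margin of 0.8 kcal/mol, that span's farthest reach from its median; the margin tells how well the one level can stand in for the other in this class, not how accurate either is. Applied to this step, the rule turns 25.1 kcal/mol into 26.9 kcal/mol (plus 1.8 kcal/mol); the calculation at ωB97M-V/def2-TZVP has 26.3 kcal/mol; the difference, 0.6 kcal/mol, is inside the margin.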